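`C[C:8](=[O:1])[N:4](c1ccc(Br)cc1)[SiH3:9]>>C/[C:8]([O:1][SiH3:9])=[N:4]\c1ccc(Br)cc1`

`CC[N:4]([SiH3:9])[C:8](C)=[O:1]>>CC/[N:4]=[C:8](\C)[O:1][SiH3:9]`

The two reactions shown share their class: either one, taken from left to right as drawn, is a 1,3-shift of a silyl group from nitrogen to oxygen.

The 4-bromophenyl member and the ethyl member share four reacting atoms, N4, C8, O1 and Si9, and each has one molecule on either side. On the left-hand side stands an amide in which the silyl group is bonded to the nitrogen N4 and C8 is the carbonyl carbon. On the right-hand side stands an isomer of it, with the silyl group on O1 and N4 as the nitrogen of a carbon-nitrogen double bond. Relative to the left-hand side, the right-hand side has the new bond Si9-O1, and Si9-N4 is lost. In the same reaction, N4-C8 rises to a double bond and C8-O1 drops to a single bond. The two members differ in one group, the one on N4. In the 4-bromophenyl member it is a benzene ring bonded to N4 through one ring carbon, with bromine on the ring carbon opposite; in the ethyl member it is a two-carbon chain bonded to N4 through its methylene carbon. This group stands directly on N4 on both sides of each reaction, and N4 is an atom whose bonds change. The bromine itself stands on no atom whose bonds change; the ring separates it from N4.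

One definition serves both members: right-hand side less left-hand side, taken between the reactant and the product, each at its lowest located minimum; the same structures, optimised at B3LYP-D3(BJ)/def2-SVP, are used for both kinds of energy, and the harmonic frequencies come from that level; neither the level nor the medium changes: each number is a reaction energy at B3LYP-D3(BJ)/def2-SVP in the gas phase; a difference of 1.0 kcal/mol or less is too close to call; above that, the lower reaction energy is the more negative or less positive one; free energy is meant at 298.15 K, with each molecule as an ideal gas at 1 atm. The 4-bromophenyl member's reaction energy in electronic energy amounts to 2.5 kcal/mol, the ethyl member's to 5.8 kcal/mol: a difference of 3.3 kcal/mol, and the 4-bromophenyl member lies lower. In free energy the reaction energy of the 4-bromophenyl member is 3.7 kcal/mol and that of the ethyl member 4.5 kcal/mol; the two differ by 0.8 kcal/mol: too close to call. The ethyl member's reaction energy less the 4-bromophenyl member's equals the energy of an exchange on paper, in which the ethyl member's reaction runs forwards and the 4-bromophenyl member's backwards. The 4-bromophenyl member's reaction energy shifts by +1.2 kcal/mol between electronic energy and free energy; the ethyl member's shifts by -1.3 kcal/mol: the difference goes from +3.3 kcal/mol to +0.8 kcal/mol, a change of 2.5 kcal/mol. Within the class (216 counted pairs from 160 reactions), a pair's difference changes by a median of 0.5 kcal/mol, against 0.9 kcal/mol for a reaction energy alone, both as sizes; in eight pairs out of ten the change is 1.0 kcal/mol or less; 95 pairs can be ranked in electronic energy, and in free energy the ranking is unchanged in 66, reversed in none and lost, as too close, in 29; that count includes this pair. If the pair is a new one of this class, carry the difference in electronic energy over unchanged; eight times out of ten the difference in free energy lies within 1.0 kcal/mol of that; the ranking is kept in 66 of 95 ranked pairs; one reaction energy alone shifts by 0.9 kcal/mol in the median, more than the 0.5 kcal/mol of a difference but short of double; what is measured is the change of the kind of energy, not the error of the harmonic treatment. Held against that rule, this pair's difference changes by 2.5 kcal/mol, outside the rule's 1.0 kcal/mol; and a ranking is possible in electronic energy (the 4-bromophenyl member lower) but not in free energy.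

How often such an estimate holds was counted on some computed cases of the class; for further cases it may hold less often.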